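What sits on or next to the reacting atoms? The step as drawn is `[cH:7]1[cH:5][n:2][n:11][cH:1][n:4]1.N#CC[CH:9]=[CH2:8]>>N#CC[C@H:9]1[C@@H:1]2[N:11]=[N:2][C@@H:5]([CH:7]=[N:4]2)[CH2:8]1`. The first partner is a six-membered ring with three nitrogens. C1 bears one hydrogen and stands between N11 and N4. C5 bears one hydrogen and stands between N2 and C7. On the alkene, C8 is the methylene end and C9 bears the cyanomethyl group. Two bonds form, C5-C8 and C1-C9, so the ring is bridged across C1 and C5. In the product, N2-N11 and C7-N4 are double bonds and C8-C9 is a single bond. As drawn, from left to right, this step is a Diels-Alder reaction of an azine with an alkene or allene.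

How high might the barrier be, judged from the structures alone? The forecaster reasoned that the barrier should depend on the pairing of the empty orbital of the ring with the filled orbital of the alkene. It thought the unsubstituted ring only a moderate acceptor. It judged the alkene an unactivated olefin and expected its cyano group to lower its donor ability slightly. It argued that partial loss of the ring's stabilisation should cost energy as well. All of this should push the barrier up.

And the energy of the whole step? The forecaster reasoned that two new single bonds should outweigh one lost alkene pi bond and the ring's lost stabilisation. It expected the product to lie below the separated reactants.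

What does the calculation say about the climb? What follows is electronic energy at ωB97M-V/def2-TZVP on geometries from B3LYP-D3(BJ)/def2-SVP in the gas phase, with each barrier counted from the separated molecules, wherever nothing else is named. The saddle point stands at a 20.7 kcal/mol barrier in electronic energy above the separated molecules at ωB97M-V/def2-TZVP//B3LYP-D3(BJ)/def2-SVP in the gas phase. The blind forecast of 28.0 kcal/mol for the barrier in electronic energy above the separated molecules at ωB97M-V/def2-TZVP//B3LYP-D3(BJ)/def2-SVP in the gas phase came out 7.3 kcal/mol too high.

What becomes of that barrier in other kinds of energy? Zero-point energy comes in with a 22.4 kcal/mol barrier in electronic energy with zero-point energy above the separated molecules at ωB97M-V/def2-TZVP//B3LYP-D3(BJ)/def2-SVP in the gas phase. Enthalpy brings a 21.6 kcal/mol barrier in enthalpy above the separated molecules at ωB97M-V/def2-TZVP//B3LYP-D3(BJ)/def2-SVP in the gas phase.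

The free energy of activation is the Gibbs energy difference between the saddle point and the separated molecules in their standard state. The harmonic treatment gives a 35.4 kcal/mol barrier in free energy (harmonic, 1 atm) above the separated molecules at ωB97M-V/def2-TZVP//B3LYP-D3(BJ)/def2-SVP in the gas phase. At B3LYP-D3(BJ)/def2-SVP in the gas phase, free energy (harmonic, 1 atm) in place of electronic energy raises the barrier, counted from the separated molecules, by 14.7 kcal/mol. The treatment of the low modes comes next, with a 35.9 kcal/mol barrier in free energy (low modes after Grimme, 1 atm) above the separated molecules at ωB97M-V/def2-TZVP//B3LYP-D3(BJ)/def2-SVP in the gas phase. The standard state comes last, with a 33.5 kcal/mol barrier in free energy (harmonic, 1 M) above the separated molecules at ωB97M-V/def2-TZVP//B3LYP-D3(BJ)/def2-SVP in the gas phase. Its low-mode counterpart is a 34.0 kcal/mol barrier in free energy (low modes after Grimme, 1 M) above the separated molecules at ωB97M-V/def2-TZVP//B3LYP-D3(BJ)/def2-SVP in the gas phase.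

What does the level of theory do on the same geometries? Keeping the structures of the saddle point and of the minima on both sides as B3LYP-D3(BJ)/def2-SVP gave them, the barrier in electronic energy above the separated molecules in the gas phase is 16.9 kcal/mol at B3LYP-D3(BJ)/def2-SVP, 16.5 kcal/mol at M06-2X/6-31G(d), 13.4 kcal/mol at PBE0-D3(BJ)/def2-SVP and 20.7 kcal/mol at ωB97M-V/def2-TZVP. From B3LYP-D3(BJ)/def2-SVP to M06-2X/6-31G(d)//B3LYP-D3(BJ)/def2-SVP the barrier, counted from the separated molecules, moves by 0.4 kcal/mol: the two values count as about the same; both barriers are in electronic energy in the gas phase. From B3LYP-D3(BJ)/def2-SVP to PBE0-D3(BJ)/def2-SVP//B3LYP-D3(BJ)/def2-SVP the barrier, counted from the separated molecules, falls by 3.5 kcal/mol; both barriers are in electronic energy in the gas phase.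

Where does the step lead? The step shows a -19.8 kcal/mol reaction energy in electronic energy between the separate, relaxed molecules of the two sides at ωB97M-V/def2-TZVP//B3LYP-D3(BJ)/def2-SVP in the gas phase. The blind forecast of -12.0 kcal/mol for the reaction energy in electronic energy between the separate, relaxed molecules of the two sides at ωB97M-V/def2-TZVP//B3LYP-D3(BJ)/def2-SVP in the gas phase came out 7.8 kcal/mol too high. The path has a -17.0 kcal/mol reaction energy in electronic energy between the minima at the two ends of the path at ωB97M-V/def2-TZVP//B3LYP-D3(BJ)/def2-SVP in the gas phase. The geometry's own level has a -11.9 kcal/mol reaction energy in electronic energy between the minima at the two ends of the path at B3LYP-D3(BJ)/def2-SVP in the gas phase.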